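How much does it cost to make the one new bond in this step? The reaction as drawn is `n1c(N2CC[C@@H](N(C)C)C2)c2c(cccc2)nc1-c1ccc(F)[c:8]c1OC[CH:6]=[CH2:7]>>c12nc(nc(c1cccc2)N1CC[C@H](C1)N(C)C)-c1c2[c:8]([C@@H:6](CO2)[CH2:7])c(F)cc1`. This is a five-membered ring closure by an aryl radical on an allyl group.

Take the left side. C8 is the ring carbon with the open valence. Its two ring neighbours are the carbon bearing fluorine and the carbon bearing oxygen. That oxygen carries a methylene group, and the methylene carries C6, which is double-bonded to the terminal C7. The next carbon around the ring from the oxygen-bearing one holds the fused nitrogen ring system with its saturated nitrogen ring and dimethylamino group; no bond there forms or breaks as drawn.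

On the right side C6 is bonded to C8, so a ring closes: C8, the oxygen-bearing carbon, the oxygen, the methylene and C6 make five atoms. C6-C8 is the bond that forms. C7-C6 falls to a single bond, and C7 stands outside the new ring as a methylene carbon with the open valence.

How far apart are C6 and C8 at the transition state, and has C7-C6 stretched there? The transition state has a C6-C8 separation of 2.38 Å at the transition state, and beside it C7-C6 measuring 1.34 Å at the transition state. Set against that stands C7-C6 measuring 1.32 Å at the reactant end of the path. The new ring carries C6-C8 of length 1.52 Å at the product end, with a C7-C6 separation of 1.48 Å at the path's product end.

Now the cost. For the energies, gas-phase free energy (298 K, 1 atm, low modes after Grimme) is meant, measured from the starting minimum. The origin of both energies and geometries is OrbMol v2, a neural network potential. Making C6-C8 comes at a barrier of 1.7 kcal/mol. The balance of the step is a reaction energy of -36.6 kcal/mol between the minima at either end. The path started from a single starting conformer. The potential aims to copy ωB97M-V with def2-TZVPD.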